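How does this ring give up sulfur dioxide, and how high is the barrier on the way? Let us begin with the drawing, because a good deal can be read straight from it. The reactant is `CCO[C:3]1=[C:5](C)[CH2:8][S:1](=O)(=O)[CH2:7]1`. Its ring has five atoms. S1 carries two oxygens and is bonded to two methylene carbons, C7 and C8. C7 is joined to C3, which bears the ethoxy group. C8 is joined to C5, which bears the methyl group. C3 and C5 share the double bond of the ring.

Now compare that with the products, the diene `[CH2:8]=[C:5](C)[C:3](=[CH2:7])OCC` and sulfur dioxide, `O=[S:1]=O`. Two bonds break, C7-S1 and C8-S1. C3-C7 rises to a double bond, C8-C5 rises to a double bond, and C5-C3 drops to a single bond.

What might one make of this before any calculation? A forecaster looked at these structures and reasoned as follows. The forecaster pictured the sulfur detaching from both ends of the four-carbon chain at once. The path should therefore run in one smooth stage with no intermediate. The transition state should sit roughly midway along it. The forecaster thought that the ethoxy group would be the stronger donor of the two. It mistakenly reasoned that electron deficiency developing at C7 would be better tolerated than at C8, when in fact it is a deficiency at C8 that the ethoxy group can relieve through the double bond. On the forecaster's premise, C7-S1 should change before C8-S1. For the height, the forecaster argued that the forming pi bonds should compensate for the loss of two strong carbon-sulfur bonds. It also expected the two donating groups to pull the barrier down, and it guessed a figure from this balance.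

Let us leave the expectations there and walk along the computed path. Two conventions come in here: energies are given in electronic energy at B3LYP-D3(BJ)/def2-SVP in the gas phase, unless something else is named, and a barrier is counted from the minimum at the reactant end of the path, and bond orders are Wiberg bond orders in the IAO basis.

The place to look is the pair of bonds to sulfur, and there at 3% of the stretch of the path in which the bonds change the electronic energy at B3LYP-D3(BJ)/def2-SVP in the gas phase is 6.5 kcal/mol above the minimum at the reactant end of the path, with C8-S1 at 1.89 Å (bond order 0.70), C7-S1 at 1.85 Å (0.72).

Next, where is the top of the path, and how high does it stand? The transition state comes at 46% of the stretch of the path in which the bonds change, and the calculation gives a barrier of 17.7 kcal/mol in electronic energy above the minimum at the reactant end of the path at B3LYP-D3(BJ)/def2-SVP in the gas phase. Alongside it stands a barrier of 31.6 kcal/mol in electronic energy above the minimum at the reactant end of the path at ωB97M-V/def2-TZVP//B3LYP-D3(BJ)/def2-SVP in the gas phase. On the height, the blind forecast of 32.0 kcal/mol for the barrier in electronic energy above the minimum at the reactant end of the path at B3LYP-D3(BJ)/def2-SVP in the gas phase came out 14.3 kcal/mol too high. The blind forecast that the transition state would be central holds: judged by how far the bond changes have come, the transition state is central.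

What happens to the two bonds to sulfur along the path? Take each bond in turn along the path. C8-S1 is half changed at 41% of the stretch of the path in which the bonds change, and C7-S1 is half changed at 58% of that stretch. At the top itself, the comparison is this: C8-S1 is further along than C7-S1 at the transition state. For the sequence of the two bonds, the blind forecast that C7-S1 would change before C8-S1 along the path is one that the numbers lean against: they put C8-S1 ahead, though not by enough on every measure for a firm call.

Now turn to the same pair of bonds on the product side of the transition state. At 74% of the stretch of the path in which the bonds change the electronic energy at B3LYP-D3(BJ)/def2-SVP in the gas phase is 12.1 kcal/mol above the minimum at the reactant end of the path, with C8-S1 at 2.69 Å (bond order 0.10), C7-S1 at 2.32 Å (0.28).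

The profile as a whole remains to be settled: the blind forecast that the path would run in one stage holds: the path has a single stage.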